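`C[C:1](=[O:4])[SiH2:6]C1CCC1`

On the carbonyl carbon C1 of `C[C:1](=[O:4])[SiH2:6]C1CCC1` sit a methyl group, the oxygen O4 and the silicon Si6, and Si6 in turn carries two hydrogens and a cyclobutyl group. The other side of the arrow is `C[C:1][O:4][SiH2:6]C1CCC1`. As drawn, from left to right, this step is a 1,2-shift of silicon from carbon to oxygen in an acylsilane. Si6-C1 breaks, Si6-O4 forms, and Si6 passes from C1 to O4. C1-O4, drawn double in the reactant, drops to a single bond. The product is a siloxycarbene: C1 ends with two bonds, one to the methyl group and one to O4, and carries no hydrogen and no formal charge. O4, a terminal oxygen in the reactant, now bridges C1 and Si6. Barriers are heights above the reactant at its lowest located minimum; one level serves throughout, B3LYP-D3(BJ)/def2-SVP, and the energies are electronic; a solvent model enters by single points alone, on the geometries optimised in the gas phase. This step has a barrier of 36.5 kcal/mol in the gas phase and one of 36.9 kcal/mol in a conductor-like polarizable continuum model of acetonitrile; that makes a shift of +0.4 kcal/mol. Taking the 105 counted steps of the class together, the shift of the barrier has +1.0 kcal/mol as its median and +0.2 kcal/mol to +1.7 kcal/mol as the span of eight in ten; this step, itself counted, lies within that span. For a further step that belongs to this class, the barrier in the gas phase plus 1.0 kcal/mol serves as the estimate of the one in the conductor-like model of acetonitrile; the margin that goes with the estimate is 0.8 kcal/mol, the span's greatest distance from the median; the margin takes up the spread of the shift: how near a continuum model comes to a real solvent is another matter; at 0.8 kcal/mol the margin is over half of the median's 1.0 kcal/mol: the rule says which way the barrier shifts rather than how far. With this step's own numbers the rule reads 36.5 kcal/mol plus 1.0 kcal/mol, or 37.5 kcal/mol; computed in the conductor-like model of acetonitrile, the barrier is 36.9 kcal/mol, and that leaves 0.6 kcal/mol, inside the margin; had nothing been added, only 0.4 kcal/mol would lie between the two: this step is served better without the rule. On the same geometries the more reliable ωB97M-V/def2-TZVP gives this step a gas-phase barrier of 29.3 kcal/mol.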